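Which bonds have to be made and broken in `CO[C:9]1=[C:6](C)[O:10][C:5](=[O:1])[C:8]1=[O:2]>>CO[C:9]([C:6](C)=[O:10])=[C:8]=[O:2].[C-:5]#[O+:1]`, and what barrier does the calculation give for this step?

As drawn, from left to right, this step is a loss of carbon monoxide from a furan-2,3-dione to an alpha-oxoketene.

No pair of separate atoms has to be joined here. Two bonds have to be broken, O10-C5 and C5-C8, and both are bonds of C5. The remaining changes lie in bonds already present: O10-C6 rises to a double bond, C8-C9 rises to a double bond, C5-O1 rises to a triple bond, and C9-C6 drops to a single bond. C8-O2 is drawn as a double bond on both sides.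

The reactant, `CO[C:9]1=[C:6](C)[O:10][C:5](=[O:1])[C:8]1=[O:2]`, is a five-membered ring of four carbons and one oxygen, read round as O10, C5, C8, C9, C6. C5 carries the carbonyl oxygen O1 and stands between the ring oxygen O10 and C8. C8 carries the carbonyl oxygen O2. C9 and C6 share the ring's carbon-carbon double bond. C9 bears a methoxy group, and C6 bears a methyl group and is bonded to O10.

The ring opens and two molecules result. One is carbon monoxide, `[C-:5]#[O+:1]`, made of C5 and O1 alone, with a formal negative charge on C5 and a formal positive charge on O1. The other, `CO[C:9](=[C:8]=[O:2])[C:6](C)=[O:10]`, is an open chain. New in it are the ketene unit of C9, C8 and O2, with the methoxy group on C9, and the ketone carbonyl of C6 and O10 attached to C9.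

Geometries from B3LYP-D3(BJ)/def2-SVP; on them electronic energies in the gas phase, barriers from the reactant at its lowest located minimum.

At B3LYP/def2-SVP this step's barrier is 33.9 kcal/mol, at B3LYP-D3(BJ)/def2-SVP 33.2 kcal/mol: a move by -0.7 kcal/mol.

Over 219 steps of the class, computed alike, that change has a median of -0.5 kcal/mol; its middle eight tenths run from -1.0 kcal/mol to -0.2 kcal/mol: this step lies inside that span.

Between B3LYP/def2-SVP and B3LYP-D3(BJ)/def2-SVP the class's median move is small, -0.5 kcal/mol: on a next step of this class computed alike it is the allowance that counts: 0.5 kcal/mol around the barrier at B3LYP/def2-SVP with the median added, as in eight of ten or more of these steps.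

This step's own sum, 33.4 kcal/mol, misses its barrier at B3LYP-D3(BJ)/def2-SVP by 0.2 kcal/mol: within the allowance.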